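Notes on this step, starting at the reactant end of the path, where the two partners stand as drawn on the left of the arrow: `c1cc([CH:1]=[CH2:10])cs1.Fc1c(F)c(F)c([C:6](=[O:9])[O:7][OH:2])c(F)c1F>>c1cc([C@@H:1]2[CH2:10][O:2]2)cs1.Fc1c(F)c(F)c([C:6]([OH:9])=[O:7])c(F)c1F`. As drawn, from left to right, this step is an epoxidation of an alkene by a peracid (the Prilezhaev reaction).

Left side in plain words. The alkene `[CH2:10]=[CH:1]c1ccsc1` has a five-membered ring with one sulfur atom, and that ring holds the carbon C1; C1 is double-bonded to the methylene end C10. The peracid `[O:9]=[C:6]([O:7][OH:2])c1c(F)c(F)c(F)c(F)c1F` has a benzene ring with five fluorine atoms, joined to C6. C6 carries the carbonyl oxygen O9 and the oxygen O7; O7 is bonded to O2, and O2 holds H2.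

Right side: in `c1cc([C@@H:1]2[CH2:10][O:2]2)cs1`, O2 is bonded to both C1 and C10 in a three-membered ring, and the former H2 is on O9 in the acid `[O:7]=[C:6]([OH:9])c1c(F)c(F)c(F)c(F)c1F`. Drawn that way, C10-O2, C1-O2 and H2-O9 form, while O2-H2 and O2-O7 break. C10-C1 drops to a single bond, C6-O9 drops to a single bond, and O7-C6 rises to a double bond. The atom to watch is O2: it leaves O7 and H2 and gets bonds to two carbons.

Now the energies: what follows is electronic energy at B3LYP-D3(BJ)/def2-SVP in the gas phase wherever nothing else is named, with each barrier counted from the complex of the two partners. The bond orders are of Wiberg's kind, in the IAO basis.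

Take O2 with C10, C1, H2 and O7, and H2 with O9: at 3% of the stretch of the path in which the bonds change the electronic energy at B3LYP-D3(BJ)/def2-SVP in the gas phase is 15.8 kcal/mol above the complex of the two partners, with C10-O2 at 2.28 Å (bond order 0.10), C1-O2 at 2.58 Å (0.05), H2-O9 at 1.79 Å (0.09), O2-H2 at 0.99 Å (0.76), O2-O7 at 1.54 Å (0.85).

Where does the transition state lie? The transition state lies at 25% of the stretch of the path in which the bonds change. How high does it stand? The calculation gives a barrier of 21.3 kcal/mol above the complex of the two partners, in electronic energy at B3LYP-D3(BJ)/def2-SVP in the gas phase. Beside that stands a barrier of 28.7 kcal/mol above the complex of the two partners, in electronic energy at ωB97M-V/def2-TZVP//B3LYP-D3(BJ)/def2-SVP in the gas phase.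

How far have the forming and breaking bonds come there? Early or late is judged here by the bond orders: on average the several forming and breaking bonds have come 22% of their way at the transition state (early under 40%, late over 60%), which makes it early; the place on the way, in per cent of the stretch, is a second measure. O2 has two new carbon neighbours to acquire, C10 and C1. Which of those two contacts has come further at that point? At the transition state, C10-O2 is further along than C1-O2. And how does the loss of O2-O7 stand against the transfer of H2 at that same point? O2-O7 is further along than H2-O9 at the transition state, and H2-O9 and O2-H2 are about equally far along at the transition state.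

Now the whole stretch. Do the bonds change together or one after the other? Along the path C1-O2 lags behind C10-O2, and along the path O2-O7 changes before H2-O9. H2 passes from O2 to O9. Along the path H2-O9 and O2-H2 change together. How far along the stretch does each of C10-O2 and C1-O2 get through its change? C10-O2 has made half of its change by 32% of the stretch of the path in which the bonds change, and C1-O2 has made half of its change by 78% of that stretch. The path runs in two stages through a single transition state, with no minimum between them.

Look at C1-O2, H2-O9 and O2-H2 once more: at 99% of the stretch of the path in which the bonds change the electronic energy at B3LYP-D3(BJ)/def2-SVP in the gas phase is 21.6 kcal/mol below the complex of the two partners, with C10-O2 at 1.40 Å (bond order 0.97), C1-O2 at 1.78 Å (0.70), H2-O9 at 1.01 Å (0.68), O2-H2 at 1.57 Å (0.17), O2-O7 at 2.44 Å (0.02).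

From the point at 99% of that stretch the energy has 29.7 kcal/mol yet to fall to the minimum at the product end of the path. The step comes out with a -51.3 kcal/mol reaction energy between the minima at the two ends of the path, in electronic energy at B3LYP-D3(BJ)/def2-SVP in the gas phase.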